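Look at the drawing with me before any energy comes in. In `O=c1[cH:1][cH:2][cH:8][cH:4]o1` you find C1 next to the carbonyl group and C4 next to the ring oxygen. The partner in the first member is `[CH2:7]=[CH:6]C1CC1`, a terminal alkene with a cyclopropyl group on C6 and hydrogens on C7. Here is the whole reaction as drawn: `O=c1o[cH:4][cH:8][cH:2][cH:1]1.C1CC1[CH:6]=[CH2:7]>>O=C1O[C@@H:4]2[CH:8]=[CH:2][C@H:1]1[C@@H:6](C1CC1)[CH2:7]2`. You can read off two new bonds: C1-C6 forms and C4-C7 forms.

What changes in the second member? The partner becomes `[CH2:7]=[CH:6]c1cccc(Cl)c1`, with a 3-chlorophenyl group on C6 in place of the cyclopropyl group. The varied group therefore sits directly on an atom that gains a bond, and everything else in the drawing stays as it was.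

What would you expect from the structures alone? The forecaster pictured C6 carrying partly radical and partly cationic character at the transition state. An aryl ring on C6 should delocalize that character over its pi system. A cyclopropyl ring should also help through its bent ring bonds, but the forecaster judged that effect weaker than aryl conjugation. The meta chlorine was thought to reduce the ring's donating ability slightly, but the forecaster reasoned that the conjugative advantage would remain. The forecaster concluded that the 3-chlorophenyl member would have the lower barrier, and it guessed a figure for the gap.

The setting, unless another is named: electronic energy, ωB97M-V/def2-TZVP//B3LYP-D3(BJ)/def2-SVP, the gas phase, with a barrier measured from the separated molecules. The blind forecast that the 3-chlorophenyl member would have the lower barrier holds: the barrier in electronic energy above the separated molecules at ωB97M-V/def2-TZVP//B3LYP-D3(BJ)/def2-SVP in the gas phase for the 3-chlorophenyl member, 17.8 kcal/mol, is lower than that for the cyclopropyl member, 20.4 kcal/mol. On the size of the gap, the blind forecast of 2.0 kcal/mol for the gap by which the 3-chlorophenyl member would lie below the other, both barriers taken in electronic energy above the separated molecules at ωB97M-V/def2-TZVP//B3LYP-D3(BJ)/def2-SVP in the gas phase, came out 0.6 kcal/mol too small, which counts as a hit. Set the two members side by side and you see that the barrier in electronic energy above the separated molecules at ωB97M-V/def2-TZVP//B3LYP-D3(BJ)/def2-SVP in the gas phase of the 3-chlorophenyl member lies 2.6 kcal/mol below that of the cyclopropyl member.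

Now turn to the transition states themselves. For what comes next, the bond orders are of Wiberg's kind, in the IAO basis and the charges are IAO charges, at B3LYP-D3(BJ)/def2-SVP. Take the two new bonds in turn, beginning with C1-C6 on the changed atom and then C4-C7 at the other end of the alkene. C4-C7 is further along than C1-C6 at the transition state of the 3-chlorophenyl member.

How evenly do the two bonds change in each member? The synchronicity at the transition state of the cyclopropyl member, 0.83, is larger than that at the transition state of the 3-chlorophenyl member, 0.71. And the overall progress of those bonds, with the charges on the four reacting carbons? The two members are about the same in the mean share of their change in bond order that the two forming bonds have made, the charge on C1, the charge on C4, the charge on C6 and the charge on C7, all at the transition state. Where on the path do the saddle points sit? The transition state is early in both members.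

Where does the step end? The reaction energy in electronic energy between the separate, relaxed molecules of the two sides at ωB97M-V/def2-TZVP//B3LYP-D3(BJ)/def2-SVP in the gas phase for the 3-chlorophenyl member, -29.2 kcal/mol, is higher than that for the cyclopropyl member, -30.7 kcal/mol.

You have one comparison of the two barriers left to see: the barrier in electronic energy above the separated molecules at B3LYP-D3(BJ)/def2-SVP in the gas phase for the 3-chlorophenyl member, 13.2 kcal/mol, is lower than that for the cyclopropyl member, 16.4 kcal/mol.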